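How high is the barrier when this azide meets this alkyne, and what does that number stand for?

Let us read the drawing: `C[N:6]=[N+:9]=[N-:1].c1coc([C:8]#[CH:7])c1>>C[n:6]1[n:9][n:1][cH:7][c:8]1-c1ccco1`. The methyl group sits on N6, at one end of the chain N6, N9, N1. N9 in the middle bears the formal positive charge, and N1 at the far end bears the formal negative charge and no group. On the alkyne, C7 is the terminal carbon with its hydrogen, and C8 carries the furan ring. Two bonds form, N6-C8 and N1-C7, so the product has a new five-membered ring, with the methyl-bearing nitrogen bonded to the furyl-bearing carbon.

The step drawn here, read from left to right, is a 1,3-dipolar cycloaddition of an azide to an alkyne.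

From the structures alone, one would expect a slow step. The forecaster reasoned that neither partner was strongly activated. It judged that conjugation from the furyl group would help only a little. The forecaster expected some repulsion between the methyl on N6 and the furan on C8 in the transition structure. For the overall change, the forecaster expected a strongly exothermic reaction. It reasoned that two sigma bonds would replace two pi bonds and that an aromatic ring would appear, conjugated with the furan. The neighbouring methyl and furyl groups should temper that gain slightly.

Now for numbers: what follows is electronic energy at ωB97M-V/def2-TZVP on geometries from B3LYP-D3(BJ)/def2-SVP in the gas phase, with each barrier counted from the separated molecules, wherever nothing else is named. The calculation finds an 18.9 kcal/mol barrier at ωB97M-V/def2-TZVP//B3LYP-D3(BJ)/def2-SVP in the gas phase, in electronic energy, above the separated molecules. On the height of this saddle point, the blind forecast of 25.0 kcal/mol for the barrier in electronic energy above the separated molecules at ωB97M-V/def2-TZVP//B3LYP-D3(BJ)/def2-SVP in the gas phase proved 6.1 kcal/mol too high.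

So what does "the barrier" mean, if one saddle point can carry several values? Keep the structures fixed and change the level of theory. Level after level on the same structures (the saddle point and the minima on both sides, from B3LYP-D3(BJ)/def2-SVP), the barrier in electronic energy above the separated molecules in the gas phase reads 13.5 kcal/mol at B3LYP-D3(BJ)/def2-SVP, 18.3 kcal/mol at B3LYP/6-31G(d), 16.6 kcal/mol at M06-2X/6-31G(d) and 18.9 kcal/mol at ωB97M-V/def2-TZVP. Two of those values can be set against the level that supplied the geometries. With B3LYP-D3(BJ)/def2-SVP as the reference, B3LYP/6-31G(d)//B3LYP-D3(BJ)/def2-SVP gives a barrier, counted from the separated molecules, that is 4.8 kcal/mol higher, in electronic energy in the gas phase. Likewise, with B3LYP-D3(BJ)/def2-SVP as the reference, M06-2X/6-31G(d)//B3LYP-D3(BJ)/def2-SVP gives a barrier, counted from the separated molecules, that is 3.1 kcal/mol higher, in electronic energy in the gas phase.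

Where does the step lead? The path ends with a reaction energy of -71.6 kcal/mol at ωB97M-V/def2-TZVP//B3LYP-D3(BJ)/def2-SVP in the gas phase, in electronic energy, between the minima at the two ends of the path. Beside it stands a reaction energy of -70.1 kcal/mol at B3LYP-D3(BJ)/def2-SVP in the gas phase, in electronic energy, between the minima at the two ends of the path. Next comes a reaction energy of -75.9 kcal/mol at ωB97M-V/def2-TZVP//B3LYP-D3(BJ)/def2-SVP in the gas phase, in electronic energy, between the separate, relaxed molecules of the two sides. The blind forecast of -55.0 kcal/mol for the reaction energy in electronic energy between the separate, relaxed molecules of the two sides at ωB97M-V/def2-TZVP//B3LYP-D3(BJ)/def2-SVP in the gas phase proved 20.9 kcal/mol too high.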